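Look at what changes between these two molecules: the trifluoromethyl group of `FC(F)(F)C1=CCCCC1` is replaced by the nitro group of `O=[N+]([O-])C1=CCCCC1`, and everything else stays as it is. Both meet the same partner, `C#[N+][CH2-]`. Here is the trifluoromethyl case as drawn, with the reacting atoms labelled: `[CH:3]#[N+:1][CH2-:8].FC(F)(F)[C:4]1=[CH:5]CCCC1>>FC(F)(F)[C@:4]12CCCC[C@H:5]1[CH2:8][N:1]=[CH:3]2`. Read it with me. Two bonds form, C3-C4 and C8-C5, while N1-C3 drops from a triple to a double bond and C4-C5 drops to a single bond. The product holds a new five-membered ring, fused to the old six-membered one.

Where does the varied group sit? Right on C4, an atom that gains a bond. That leaves you with some open questions. How high is the barrier in each member? How far has each new bond come at the transition state? What charge does C4 carry there? And where does the step end?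

Take the barrier now. Energies are given in electronic energy at ωB97M-V/def2-TZVP//B3LYP-D3(BJ)/def2-SVP in the gas phase and a barrier is counted from the separated molecules, unless something else is named. As for the swap of groups itself, going from the trifluoromethyl member to the nitro member lowers the barrier in electronic energy above the separated molecules at ωB97M-V/def2-TZVP//B3LYP-D3(BJ)/def2-SVP in the gas phase by 3.1 kcal/mol, from 8.6 kcal/mol to 5.5 kcal/mol.

Now look inside each transition state. The charges are IAO charges and the bond orders are of Wiberg's kind, in the IAO basis, at B3LYP-D3(BJ)/def2-SVP. Where on the path does the saddle point fall? The transition state is early in both members.

The group stands on C4. The bond to ask about next is C3-C4, and you will want to hold it against its partner bond, C8-C5. How do those two compare within the trifluoromethyl member? C8-C5 and C3-C4 are about equally far along at the transition state of the trifluoromethyl member. And what do you see across the pair? The two members are about the same in the share of its change in bond order that C3-C4 has made, the share of its change in bond order that C8-C5 has made, the charge on C3, the charge on C8 and the charge on C5, all at the transition state.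

Now turn to C4 itself, the atom that carries the group. What charge sits on it? The charge on C4 at the transition state of the nitro member, 0.02 e, is more positive than that at the transition state of the trifluoromethyl member, -0.06 e.

Where does the step end? In the calculation, the reaction energy in electronic energy between the separate, relaxed molecules of the two sides at ωB97M-V/def2-TZVP//B3LYP-D3(BJ)/def2-SVP in the gas phase for the trifluoromethyl member, -73.8 kcal/mol, and that for the nitro member, -73.7 kcal/mol, are about the same.

And the barriers at the level of the geometries? The barrier in electronic energy above the separated molecules at B3LYP-D3(BJ)/def2-SVP in the gas phase for the trifluoromethyl member, 5.6 kcal/mol, is higher than that for the nitro member, 2.4 kcal/mol.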